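The reactant `CC(=O)OCC[C@@:3]1(F)[N:5]=[N:6]1` holds a three-membered ring made of C3, N5 and N6, with a double bond between the two nitrogens. C3 is the only carbon of this ring. Besides its two ring nitrogens it bears a fluorine atom and a two-carbon chain that ends at the oxygen of an acetate ester. Neither nitrogen carries any group beyond its ring bonds. The step is drawn as `CC(=O)OCC[C@@:3]1(F)[N:5]=[N:6]1>>CC(=O)OCC[C:3]F.[N:5]#[N:6]`. The step drawn here, read from left to right, is a loss of dinitrogen from a diazirine to a carbene.

Comparing the two sides of the drawing, C3-N5 and C3-N6 break, and the two nitrogens leave as one molecule. The link N5-N6 is drawn double on the left and triple on the right. C3 keeps the fluorine atom and the chain, and on the right these are its only two bonds. The ester group stays as drawn.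

Several things remain open. How far apart are C3 and each nitrogen at the transition state? How much of each bond order has gone by then? What happens to the charge on C3 and on the nitrogens? How high is the barrier, and where does the step end?

The optimised ring has C3-N5 measuring 1.44 Å at the reactant end of the path and C3-N6 measuring 1.43 Å. The saddle point shows 2.02 Å for C3-N5 and 1.72 Å for C3-N6 at the transition state. Charges are IAO charges and bond orders are Wiberg bond orders in the IAO basis, at B3LYP-D3(BJ)/def2-SVP. In terms of bonding, the bond order of C3-N6 at the transition state, 0.68, is larger than that of C3-N5, 0.54. C3-N5 stands at 44% of its change in bond order at the transition state, and C3-N6 stands at 30% of its change in bond order. On average the two breaking bonds stand at 37% of their change in bond order. Between the two nitrogens the calculation finds a bond order of 2.35 for N5-N6. This is an early transition state, and along the path the bonds change in one stage.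

The charge on the ring carbon comes next: the calculation places 0.43 e on C3 at the reactant end of the path, against 0.24 e on C3 at the transition state. For the nitrogen N6 the corresponding pair is -0.08 e on N6 at the reactant end of the path and 0.00 e on N6 at the transition state.

The energy of the step remains. Barriers are counted from the minimum at the reactant end of the path; unless something else is named they are given in free energy (harmonic, 1 atm), in the gas phase, at PBE0-D3(BJ)/def2-SVP//B3LYP-D3(BJ)/def2-SVP. The climb to the saddle point comes out as a 39.1 kcal/mol barrier at PBE0-D3(BJ)/def2-SVP//B3LYP-D3(BJ)/def2-SVP in the gas phase, in free energy (harmonic, 1 atm), above the minimum at the reactant end of the path. The step closes at the carbene `CC(=O)OCC[C]F` and `N#N`, with a reaction energy of 12.7 kcal/mol at PBE0-D3(BJ)/def2-SVP//B3LYP-D3(BJ)/def2-SVP in the gas phase, in free energy (harmonic, 1 atm), between the minima at the two ends of the path. On the same geometries the more reliable ωB97M-V/def2-TZVP puts this step's reaction energy about 16 kcal/mol lower than PBE0-D3(BJ)/def2-SVP does, which would make it about -3 kcal/mol in free energy. In free energy the path therefore ends below its start, not above. For steps of this kind ωB97M-V/def2-TZVP puts the barrier about 6 kcal/mol lower than PBE0-D3(BJ)/def2-SVP does, though there ωB97M-V is not clearly the better level.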